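We start with the groups on the reacting atoms in `N#Cc1ccc(/[N:1]=[CH:3]/[C:2]2=[C:8]([CH3:7])CCC2)cc1>>N#Cc1ccc([NH:1]/[CH:3]=[C:2]2/CCC[C:8]2=[CH2:7])cc1`. On the left, C7 is a methyl carbon that carries H7 and is bonded to the ring carbon C8. C8 is double-bonded to C2, and C2 carries the imine carbon C3, which is double-bonded to N1. N1 bears an aryl ring with a cyano group para to it. The carbocycle is five-membered. Comparing the two sides, H7-N1 forms and H7-C7 breaks. C7-C8 rises to a double bond and C2-C3 rises to a double bond, while C8-C2 drops to a single bond and C3-N1 drops to a single bond.

As drawn, from left to right, this step is a [1,5] sigmatropic shift of hydrogen from a methyl group, cis to the imine carbon and facing the lone pair of nitrogen, to the nitrogen of a 1-azadiene, giving a dienamine.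

How high should this climb be? The forecaster mistakenly reasoned that the methyl hydrogen was unactivated and not acidic, though this hydrogen is allylic and is activated by the conjugated imine. It reasoned that the cyclic array had to be nearly planar and that the hydrogen had to be partly bonded to carbon and nitrogen. The forecaster thought that the nitrogen lone pair and the cyano-bearing aryl group would lower the barrier slightly against the all-carbon case. The ring would not help much. As for the energy of the step, the forecaster reasoned that the product traded an imine for an enamine. It reasoned that a tetrasubstituted ring double bond gave way to an exocyclic methylene and that both trades would cost energy. Conjugation of the nitrogen lone pair into the aryl ring and the new diene should pay back part of that cost. The forecaster concluded that the step would be uphill on balance.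

On this board, here the level is ωB97M-V/def2-TZVP//B3LYP-D3(BJ)/def2-SVP in the gas phase, energies are told in electronic energy and a barrier is measured from the reactant at its lowest located minimum, save where something else is named. The climb to the saddle point comes out as a barrier of 33.2 kcal/mol above the reactant at its lowest located minimum, in electronic energy at ωB97M-V/def2-TZVP//B3LYP-D3(BJ)/def2-SVP in the gas phase. The blind forecast of 33.0 kcal/mol for the barrier in electronic energy above the reactant at its lowest located minimum at ωB97M-V/def2-TZVP//B3LYP-D3(BJ)/def2-SVP in the gas phase proved 0.2 kcal/mol too low, which counts as a hit.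

Now we keep the saddle point and change the kind of energy. Next on the board goes a barrier of 30.4 kcal/mol above the reactant at its lowest located minimum, in electronic energy with zero-point energy at ωB97M-V/def2-TZVP//B3LYP-D3(BJ)/def2-SVP in the gas phase. Beside it we write a barrier of 29.8 kcal/mol above the reactant at its lowest located minimum, in enthalpy at ωB97M-V/def2-TZVP//B3LYP-D3(BJ)/def2-SVP in the gas phase. The free energy of activation is the difference in free energy between the saddle point and the reactant, the quantity that enters the rate constant. With harmonic modes we have a barrier of 31.5 kcal/mol above the reactant at its lowest located minimum, in free energy (harmonic, 1 atm) at ωB97M-V/def2-TZVP//B3LYP-D3(BJ)/def2-SVP in the gas phase. The low modes give a barrier of 31.3 kcal/mol above the reactant at its lowest located minimum, in free energy (low modes after Grimme, 1 atm) at ωB97M-V/def2-TZVP//B3LYP-D3(BJ)/def2-SVP in the gas phase. A change of standard state brings a barrier of 31.5 kcal/mol above the reactant at its lowest located minimum, in free energy (harmonic, 1 M) at ωB97M-V/def2-TZVP//B3LYP-D3(BJ)/def2-SVP in the gas phase. The last entry in this column is a barrier of 31.3 kcal/mol above the reactant at its lowest located minimum, in free energy (low modes after Grimme, 1 M) at ωB97M-V/def2-TZVP//B3LYP-D3(BJ)/def2-SVP in the gas phase.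

Next we hold the geometries fixed and change only the level. The barrier in electronic energy above the reactant at its lowest located minimum in the gas phase, always with the saddle point and the minima on both sides as optimised at B3LYP-D3(BJ)/def2-SVP, comes to 28.5 kcal/mol at B3LYP-D3(BJ)/def2-SVP, 34.0 kcal/mol at M06-2X/6-31G(d), 32.6 kcal/mol at ωB97X-D/def2-TZVP and 33.2 kcal/mol at ωB97M-V/def2-TZVP. On the same board, with B3LYP-D3(BJ)/def2-SVP as the reference, M06-2X/6-31G(d)//B3LYP-D3(BJ)/def2-SVP gives a barrier, counted from the reactant at its lowest located minimum, that is 5.5 kcal/mol higher, in electronic energy in the gas phase. Likewise, with B3LYP-D3(BJ)/def2-SVP as the reference, ωB97X-D/def2-TZVP//B3LYP-D3(BJ)/def2-SVP gives a barrier, counted from the reactant at its lowest located minimum, that is 4.1 kcal/mol higher, in electronic energy in the gas phase.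

Where does the step lead? The path closes with a reaction energy of 3.3 kcal/mol between the minima at the two ends of the path, in electronic energy at ωB97M-V/def2-TZVP//B3LYP-D3(BJ)/def2-SVP in the gas phase. We also note a reaction energy of 2.0 kcal/mol between the minima at the two ends of the path, in electronic energy at B3LYP-D3(BJ)/def2-SVP in the gas phase. We then write a reaction energy of 6.2 kcal/mol between the reactant and the product, each at its lowest located minimum, in electronic energy at ωB97M-V/def2-TZVP//B3LYP-D3(BJ)/def2-SVP in the gas phase. The blind forecast of 6.0 kcal/mol for the reaction energy in electronic energy between the reactant and the product, each at its lowest located minimum at ωB97M-V/def2-TZVP//B3LYP-D3(BJ)/def2-SVP in the gas phase proved 0.2 kcal/mol too low, which counts as a hit.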